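The two reactants are the three-atom unit `[CH:6]#[N+:3][CH2-:4]`, in which N3 carries a formal positive charge between the methine carbon C6 and the formally negative methylene carbon C4, and the alkene `COC(=O)[C:5](CO)=[CH2:8]`. In the alkene C5 bears a methyl ester group and a hydroxymethyl group, while C8 is an unsubstituted methylene end. In the product `COC(=O)[C@@:5]1(CO)[CH:6]=[N:3][CH2:4][CH2:8]1` the C6-C5 bond forms and the C4-C8 bond forms. The drawn product is a five-membered ring with a carbon-nitrogen double bond, and its quaternary carbon keeps both the ester and the hydroxymethyl group. In the transition state located for this step, the ester carbonyl group is s-trans to the reacting C5-C8 double bond.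

From the structures alone, the forecaster reasoned that the negative charge of the ylide should lie largely on C4. It reasoned that the ester group should make C8 the electrophilic end of the alkene. This pairing was expected to leave only a small cost for bending both partners toward the ring. The forecaster thought that the s-trans shape and the two groups on C5 should add something to that cost. For the reaction energy, the forecaster argued that trading a reactive dipole and one alkene pi bond for two sigma bonds and a cyclic imine should release much energy.

A convention comes before any value: energies are given in electronic energy at ωB97M-V/def2-TZVP//B3LYP-D3(BJ)/def2-SVP in the gas phase, unless something else is named, and a barrier is counted from the separated molecules. For the saddle point the calculation finds a 1.0 kcal/mol barrier in electronic energy above the separated molecules at ωB97M-V/def2-TZVP//B3LYP-D3(BJ)/def2-SVP in the gas phase. On the height of this step: the blind forecast of 7.0 kcal/mol for the barrier in electronic energy above the separated molecules at ωB97M-V/def2-TZVP//B3LYP-D3(BJ)/def2-SVP in the gas phase was 6.0 kcal/mol too high. The ring closure comes with a reaction energy of -75.9 kcal/mol in electronic energy between the separate, relaxed molecules of the two sides at ωB97M-V/def2-TZVP//B3LYP-D3(BJ)/def2-SVP in the gas phase. The blind forecast of -56.0 kcal/mol for the reaction energy in electronic energy between the separate, relaxed molecules of the two sides at ωB97M-V/def2-TZVP//B3LYP-D3(BJ)/def2-SVP in the gas phase was 19.9 kcal/mol too high.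

From where else can the climb to this saddle point be counted? With the second starting point the climb is a 5.9 kcal/mol barrier in electronic energy above the complex of the two partners at ωB97M-V/def2-TZVP//B3LYP-D3(BJ)/def2-SVP in the gas phase. At the level of the geometry itself, counted from the complex of the two partners the barrier in electronic energy at B3LYP-D3(BJ)/def2-SVP in the gas phase is 7.4 kcal/mol higher than counted from the separated molecules. One caution: in a basis of this size each partner borrows the other's basis functions once the two are close, which lowers the complex and the transition state by a few kcal/mol against the separated molecules (basis-set superposition).

Next comes the level of theory on fixed geometries: with the saddle point and the minima on both sides kept as optimised at B3LYP-D3(BJ)/def2-SVP, the barrier in electronic energy above the separated molecules in the gas phase comes to -3.1 kcal/mol at B3LYP-D3(BJ)/def2-SVP, -2.3 kcal/mol at M06-2X/6-31G(d), -4.2 kcal/mol at PBE0-D3(BJ)/def2-SVP and 1.0 kcal/mol at ωB97M-V/def2-TZVP. Against the geometry's own level, in electronic energy in the gas phase, the change from B3LYP-D3(BJ)/def2-SVP to M06-2X/6-31G(d)//B3LYP-D3(BJ)/def2-SVP moves the barrier, counted from the separated molecules, by 0.8 kcal/mol, which counts as about the same. For the other functional of this basis, in electronic energy in the gas phase, the change from B3LYP-D3(BJ)/def2-SVP to PBE0-D3(BJ)/def2-SVP//B3LYP-D3(BJ)/def2-SVP lowers the barrier, counted from the separated molecules, by 1.1 kcal/mol. The medium is varied in turn: going from the gas phase to a conductor-like polarizable continuum model of acetonitrile at B3LYP-D3(BJ)/def2-SVP, in electronic energy, raises the barrier, counted from the separated molecules, by 1.8 kcal/mol. With the other continuum model, going from the gas phase to the SMD (solvation model based on density) continuum model of acetonitrile at B3LYP-D3(BJ)/def2-SVP, in electronic energy, raises the barrier, counted from the separated molecules, by 1.3 kcal/mol. For toluene, going from the gas phase to the SMD (solvation model based on density) continuum model of toluene at B3LYP-D3(BJ)/def2-SVP, in electronic energy, moves the barrier, counted from the separated molecules, by 0.5 kcal/mol, which counts as about the same.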